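How high is the barrier when these two molecules close a ring, and where on the path does the transition state lie? The step as drawn is `O=C(C(F)(F)F)[C:9]#[N+:1][S-:5].FC(F)(F)/[N:6]=[CH:2]/c1ccccc1>>O=C(C(F)(F)F)[C:9]1=[N:1][S:5][N:6](C(F)(F)F)[C@@H:2]1c1ccccc1`. As drawn, from left to right, this step is a 1,3-dipolar cycloaddition of a nitrile sulfide to an imine. This way round is one of two ways in which these two partners could add; calculation alone does not settle which way such partners take in an experiment. Partner A is `O=C([C:9]#[N+:1][S-:5])C(F)(F)F`, which bears N1, S5 and C9, and partner B is `FC(F)(F)/[N:6]=[CH:2]/c1ccccc1`, which bears C2 and N6.

In partner A, a carbonyl group bearing a trifluoromethyl group sits on C9, at one end of the chain of C9, N1 and S5. In partner B, C2 carries a phenyl ring and a hydrogen, and N6 carries a trifluoromethyl group. Two bonds form, C9-C2 and S5-N6. The drawn product holds a five-membered ring. C2-N6 drops to a single bond, and the triple bond C9-N1 becomes a double bond. Across the two partners, which pair of frontier orbitals lies closer in energy? The gap from the HOMO of partner B to the LUMO of partner A at B3LYP-D3(BJ)/def2-SVP, 3.8 eV, is smaller than the gap from the HOMO of partner A to the LUMO of partner B at B3LYP-D3(BJ)/def2-SVP, 4.9 eV.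

What geometry marks the transition state? The optimised structure has lengths of 2.02 Å for C9-C2 and 2.59 Å for S5-N6 at the transition state. The path then arrives at a C9-C2 distance of 1.54 Å at the product end of the path and an S5-N6 distance of 1.77 Å. How much bonding do the new contacts carry at the saddle point? Bond orders are Wiberg bond orders in the IAO basis and charges are IAO charges, at B3LYP-D3(BJ)/def2-SVP. The calculation finds C9-C2 with a bond order of 0.39 at the transition state and S5-N6 with a bond order of 0.26. The two drawn multiple bonds stand at C9-N1 with a bond order of 1.96 and C2-N6 with a bond order of 1.47. How far has each new bond come? C9-C2 has made 41% of its change in bond order, and S5-N6 has made 28% of its change in bond order. The two forming bonds have made 35% of their change in bond order on average, and the structure has a synchronicity of 0.81 at the transition state. Where does this place the saddle point on the path? The transition state is early, and the path has a single stage. The motion across it appears as a single imaginary frequency of 414i cm-1, and of the stretching of the two forming bonds in the imaginary mode, C9-C2 makes up 86%.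

How high is the barrier? The setting, unless another is named: electronic energy with zero-point energy, M06-2X/def2-TZVP//B3LYP-D3(BJ)/def2-SVP, the gas phase, with a barrier measured from the complex of the two partners. The climb comes out as a 16.1 kcal/mol barrier in electronic energy with zero-point energy above the complex of the two partners at M06-2X/def2-TZVP//B3LYP-D3(BJ)/def2-SVP in the gas phase. What does it cost to bend each partner into shape? The electronic distortion energy of partner A at B3LYP-D3(BJ)/def2-SVP in the gas phase, 19.9 kcal/mol, is larger than that of partner B, 8.2 kcal/mol. Against these costs stands an electronic interaction energy of -22.6 kcal/mol between the two distorted partners at the transition state at B3LYP-D3(BJ)/def2-SVP in the gas phase. Where does the step end? Its close comes with a reaction energy of -27.4 kcal/mol in electronic energy with zero-point energy between the minima at the two ends of the path at M06-2X/def2-TZVP//B3LYP-D3(BJ)/def2-SVP in the gas phase.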